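Two trienes differ here in one group, and it stands on the same carbon in both: the phenoxy member starts from `c1ccc(O[C:3](/[CH:1]=[CH:5]\[CH:2]=[CH2:6])=[CH2:8])cc1`, the hydroxymethyl member from `OC[C:3](/[CH:1]=[CH:5]\[CH:2]=[CH2:6])=[CH2:8]`. The group sits on C3, and C3 is bonded to C8, the methylene end at one terminus of the chain C8, C3, C1, C5, C2, C6. C6 is the methylene end at the other terminus, so the group stands next to a carbon that gains a bond and on neither of the two carbons that join. In the phenoxy member an oxygen links C3 to a phenyl ring; in the hydroxymethyl member a saturated carbon bearing a hydroxyl group stands on C3. As drawn, the phenoxy member reacts by `c1ccc(O[C:3](/[CH:1]=[CH:5]\[CH:2]=[CH2:6])=[CH2:8])cc1>>c1ccc(O[C:3]2=[CH:1][CH:5]=[CH:2][CH2:6][CH2:8]2)cc1`. C6-C8 forms and closes a ring, C1-C3 and C2-C5 rise to double bonds, and C3-C8, C5-C1 and C6-C2 drop to single bonds; the hydroxymethyl member is drawn with the same changes.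

The forecaster reasoned that the hydroxymethyl group would be nearly inert and that this member would behave like the unsubstituted triene. It reasoned that the oxygen lone pair of the phenoxy group would push electron density onto C8, and it expected the ring closure to use that polarization. The forecaster thought that the phenyl ring would drain part of the lone pair and that little would be lost on the way to the transition state. It expected the phenoxy member to have the lower barrier, and it guessed a figure for the gap.

The setting, unless another is named: electronic energy, ωB97M-V/def2-TZVP//B3LYP-D3(BJ)/def2-SVP, the gas phase, with a barrier measured from the reactant at its lowest located minimum. The blind forecast that the phenoxy member would have the lower barrier does not hold: the barrier in electronic energy above the reactant at its lowest located minimum at ωB97M-V/def2-TZVP//B3LYP-D3(BJ)/def2-SVP in the gas phase for the phenoxy member, 29.3 kcal/mol, is higher than that for the hydroxymethyl member, 27.8 kcal/mol. On the size of the gap, the blind forecast of 1.5 kcal/mol for the gap by which the phenoxy member would lie below the other, both barriers taken in electronic energy above the reactant at its lowest located minimum at ωB97M-V/def2-TZVP//B3LYP-D3(BJ)/def2-SVP in the gas phase, came out 3.0 kcal/mol too large. In the calculation, the barrier in electronic energy above the reactant at its lowest located minimum at ωB97M-V/def2-TZVP//B3LYP-D3(BJ)/def2-SVP in the gas phase of the phenoxy member lies 1.5 kcal/mol above that of the hydroxymethyl member.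

By bond order is meant the Wiberg bond order in the IAO basis, by charge the IAO charge, at B3LYP-D3(BJ)/def2-SVP. Each member has a transition state to inspect, and the bond to ask about is the new one, C6-C8. The two members are about the same in the C6-C8 distance and the charge on C6, all at the transition state. The transition state is central in both members. C8 is the terminus next to the group on C3, and at that atom the charge on C8 at the transition state of the hydroxymethyl member, -0.28 e, is more positive than that at the transition state of the phenoxy member, -0.31 e. The step ends in the ring products `C1=CCCC(Oc2ccccc2)=C1` and `OCC1=CC=CCC1`; the reaction energy in electronic energy between the reactant and the product, each at its lowest located minimum at ωB97M-V/def2-TZVP//B3LYP-D3(BJ)/def2-SVP in the gas phase for the hydroxymethyl member, -23.1 kcal/mol, is lower than that for the phenoxy member, -21.7 kcal/mol. The barrier in electronic energy above the reactant at its lowest located minimum at B3LYP-D3(BJ)/def2-SVP in the gas phase for the hydroxymethyl member, 26.0 kcal/mol, and that for the phenoxy member, 26.9 kcal/mol, are about the same.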